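`c1ccc([C:2]2=[N:6][C@H:9](C3CC3)[CH2:4]2)cc1>>c1ccc([C:2](/[N:6]=[CH:9]\C2CC2)=[CH2:4])cc1`

`O=[N+]([O-])[C@H:9]1[CH2:4][C:2](c2ccccc2)=[N:6]1>>O=[N+]([O-])/[CH:9]=[N:6]\[C:2](c1ccccc1)=[CH2:4]`

The pair shown is made of two reactions of a single class: each time, from left to right as drawn, a four-electron ring opening of a 1-azetine.

One group separates the two starting materials: C9 carries a cyclopropyl ring in the cyclopropyl member and a nitro group in the nitro member. The cyclopropyl ring is bound to C9 through one of its carbons, the nitro group through its nitrogen. On the left-hand side of each reaction stands a four-membered ring made of C2, N6, C9 and C4, with a double bond between C2 and N6, a phenyl ring on C2 and a methylene at C4. On the right-hand side the ring is gone, and an open chain runs C4, C2, N6, C9, with C4 now a methylene end. C4-C9 breaks, and no new connection between atoms takes its place. C4-C2 rises to a double bond, N6-C9 rises to a double bond, and C2-N6 drops to a single bond. The changed group sits directly on C9, an atom whose bonds change, on both sides of both reactions: C9 is a ring atom bearing the group and one hydrogen on the left, and the carbon at the far end of the chain on the right.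

Two reaction energies within 1.0 kcal/mol of each other are too close to call; otherwise the more negative one is named as the lower; reactants and products keep the structures optimised at B3LYP-D3(BJ)/def2-SVP, where their harmonic frequencies are computed as well; the level B3LYP-D3(BJ)/def2-SVP and the gas phase are common to the four reaction energies; a reaction energy is, for both members, the difference between the reactant and the product, each at its lowest located minimum, left-hand side subtracted from right-hand side; the zero-point-corrected energy of a molecule is its electronic energy together with what its harmonic vibrations hold at absolute zero.

The cyclopropyl member has a reaction energy of -4.6 kcal/mol in electronic energy, the nitro member one of 3.4 kcal/mol; the difference comes to 8.0 kcal/mol, and the lower value belongs to the cyclopropyl member.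

For the reaction energy in the zero-point-corrected energy the calculation returns -5.3 kcal/mol for the cyclopropyl member and 1.9 kcal/mol for the nitro member, so that the cyclopropyl member lies 7.2 kcal/mol lower.

Subtracting the cyclopropyl member's reaction energy from the nitro member's gives the energy of a formal exchange: the nitro member's reaction forwards, the cyclopropyl member's backwards.

The step from electronic energy to the zero-point-corrected energy changes the reaction energy of the cyclopropyl member by -0.7 kcal/mol and that of the nitro member by -1.5 kcal/mol; the difference reads +8.0 kcal/mol in electronic energy and +7.2 kcal/mol in the zero-point-corrected energy and so changes by 0.8 kcal/mol.

In this class, where 313 pairs of 264 reactions are counted, the median sizes are 0.9 kcal/mol for the shift of a reaction energy and 0.2 kcal/mol for the change of a difference; in eight pairs out of ten the change stays at 0.3 kcal/mol or less; a lower member is named in electronic energy in 232 pairs; in the zero-point-corrected energy that member stays lower in 228, gives way in none, and the call is too close in 4; this pair was itself counted for the class.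

In the case of one more pair from this class, carry the difference in electronic energy over unchanged; eight times out of ten the difference in the zero-point-corrected energy lies within 0.3 kcal/mol of that; in 228 of the 232 ranked pairs the lower member stays the same; one reaction energy alone shifts by 0.9 kcal/mol in the median, at least double the 0.2 kcal/mol of a difference; the counts compare one setting with the other and give no verdict on the harmonic treatment.

This pair: a change of 0.8 kcal/mol in the difference, outside the 0.3 kcal/mol that covers eight pairs in ten; and the cyclopropyl member keeps the lower reaction energy from electronic energy to the zero-point-corrected energy.

How often such an estimate holds was counted on some computed cases of the class; for further cases it may hold less often.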